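I begin with the groups beside the axis. The first drawing is `O([C:3]([c:1]1nc([s:5][c:7]1-[c:6]1[c:2](C#N)ccc[cH:8]1)C1CCCCC1)=O)CC`, molecule A, a thiazole ring joined at C7-C6 to a benzene ring. Of the four atoms beside the axis of molecule A, S5 is bare, C1 bears an acyl carbon, C8 bears a hydrogen and C2 bears a cyano group. The second drawing is `[c:14]1(ccc[cH:11][c:15]1-[c:12]1[n:9]c(-c2ccncc2)s[c:13]1C(=[O:16])OCC)O`, molecule B, which joins a thiazole ring to a benzene ring at C12-C15. Around C12-C15 of molecule B, C13 bears an acyl carbon, N9 is bare, C14 bears a hydroxy group and C11 bears a hydrogen. I compare the two axes. Each has an ethyl ester on the thiazole and a hydrogen on the benzene ring. They part at the other edge, where A sets a ring sulfur against a nitrile and B sets a ring nitrogen against a hydroxy group. In each the step is a rotation about the bond linking two aromatic rings, through the flat form. I need computed structures to go further. OrbMol v2 (a neural network potential) provided the structures and energies. I walk through A first. In the flat form of molecule A C1 lines up with C8, and S5 with C2. The angle between the two ring planes of molecule A reads 1° at the top of the barrier, against about 60° in the starting form and about 80° in the final form. I note that C3 is the ester carbon and H8 sits on the benzene ring. Where C1 of molecule A passes C8, C3···H8 closes to 2.23 Å at the top of the barrier. The group joined through C3-C1 of molecule A turns as well. Now I walk through B. Going through the plane brings C13 of molecule B past C11 and N9 past C14. The twist of one ring against the other of molecule B is about 35° in the starting form, 3° at the top of the barrier and about 35° in the final form. I note that O16 is the carbonyl oxygen of the ester and H11 sits on the benzene ring. On the edge where C13 of molecule B faces C11, the closest contact at the top of the barrier is O16···H11 at 1.97 Å. Next I turn to the energies. The potential was trained to match ωB97M-V with def2-TZVPD. I fix my reference point. Gas-phase electronic energy is meant, counted from the first minimum. I read a climb of 7.8 kcal/mol to the saddle point for molecule A and a 2.1 kcal/mol barrier for molecule B. One starting conformer of each molecule was followed. The end of molecule A lies at 0.9 kcal/mol against the start, which counts as level. End minus start of molecule B is 0.0 kcal/mol, too little to call one the lower. One way over the top was located per molecule, and more may exist. I set the two barriers side by side. From molecule B to molecule A the barrier goes up by 5.7 kcal/mol. I check the rest of each drawing too. Molecule A carries a cyclohexyl group on the thiazole, and molecule B carries a pyridine ring there. The molecules differ in more than the groups beside the axis.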